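Take a look at the two molecules on the board, `C[C:3]1=[C:8](C2OCCO2)[CH2:1][S:5](=O)(=O)[CH2:6]1` and `C[C:3]1=[C:8](F)[CH2:1][S:5](=O)(=O)[CH2:6]1`. Each is a five-membered ring with sulfur in it. S5 carries two oxygens and sits between the methylene carbons C1 and C6. C3 and C8 share the double bond, and C3 bears a methyl group. What differs? Only the group on C8: a dioxolanyl group in the first molecule, a fluoro group in the second.

Now the reaction, the same in both. C1-S5 and C6-S5 break, sulfur dioxide leaves, C1-C8 and C3-C6 rise to double bonds and C8-C3 drops to a single bond. Where does the varied group sit, then? It sits on C8, an atom of two of the bonds that change order, one bond away from C1, where sulfur leaves.

What could one expect from the structures? The forecaster reasoned that the fluoro group should donate lone-pair density into the diene developing in the transition state. The forecaster expected the dioxolanyl group to offer no real donation of that kind. It thought this group might even bring a penalty at C1. The forecaster expected the fluoro member to have the lower barrier, and it guessed a size for the gap.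

Energies are given in electronic energy at ωB97M-V/def2-TZVP//B3LYP-D3(BJ)/def2-SVP in the gas phase, unless something else is named, and a barrier is counted from the reactant at its lowest located minimum. On the direction of the effect: the blind forecast that the fluoro member would have the lower barrier holds: the barrier in electronic energy above the reactant at its lowest located minimum at ωB97M-V/def2-TZVP//B3LYP-D3(BJ)/def2-SVP in the gas phase for the 1,3-dioxolan-2-yl member, 35.4 kcal/mol, is higher than that for the fluoro member, 33.9 kcal/mol. The blind forecast of 1.5 kcal/mol for the gap by which the fluoro member would lie below the other, both barriers taken in electronic energy above the reactant at its lowest located minimum at ωB97M-V/def2-TZVP//B3LYP-D3(BJ)/def2-SVP in the gas phase, came out exactly right, which counts as a hit. In the calculation, with the group on C8 as the one change, the barrier in electronic energy above the reactant at its lowest located minimum at ωB97M-V/def2-TZVP//B3LYP-D3(BJ)/def2-SVP in the gas phase of the 1,3-dioxolan-2-yl member lies 1.5 kcal/mol above that of the fluoro member.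

Now look at each transition state, one bond at a time. The bond orders are of Wiberg's kind, in the IAO basis, at B3LYP-D3(BJ)/def2-SVP. Which bond do you ask about? C1 is the direct neighbour of C8, and it holds C1-S5. In the optimised structures, the share of its change in bond order that C1-S5 has made at the transition state of the 1,3-dioxolan-2-yl member, 62%, is larger than that at the transition state of the fluoro member, 49%. And on the far side of the ring, at C6? There the calculation finds that the share of its change in bond order that C6-S5 has made at the transition state of the 1,3-dioxolan-2-yl member, 44%, is smaller than that at the transition state of the fluoro member, 56%. Take the two breaking bonds as a pair, and the mean share of their change in bond order that the two breaking bonds have made at the transition state of the fluoro member, 52%, and that at the transition state of the 1,3-dioxolan-2-yl member, 53%, are about the same. How evenly do they change? By the calculation, the synchronicity at the transition state of the 1,3-dioxolan-2-yl member, 0.83, is smaller than that at the transition state of the fluoro member, 0.93. Where does each saddle point stand on the path? The transition state is central in both members.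

And where does the step end? Computed for the whole step, the reaction energy in electronic energy between the separate, relaxed molecules of the two sides at ωB97M-V/def2-TZVP//B3LYP-D3(BJ)/def2-SVP in the gas phase for the 1,3-dioxolan-2-yl member, 20.2 kcal/mol, is higher than that for the fluoro member, 15.1 kcal/mol. One more look at the barriers: the barrier in electronic energy above the reactant at its lowest located minimum at B3LYP-D3(BJ)/def2-SVP in the gas phase for the fluoro member, 20.0 kcal/mol, and that for the 1,3-dioxolan-2-yl member, 19.2 kcal/mol, are about the same.

How does the share made by C6-S5 go with the barrier in this pair?

In this pair the lower barrier in electronic energy above the reactant at its lowest located minimum at ωB97M-V/def2-TZVP//B3LYP-D3(BJ)/def2-SVP in the gas phase goes with the larger share of its change in bond order that C6-S5 has made at the transition state.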